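Start with the reaction as drawn: `N#CC[C:3](CCC/[CH:2]=[CH:7]/[CH:4]=[CH2:9])=[CH2:6]>>N#CC[C@:3]12CCC[C@@H:2]1[CH:7]=[CH:4][CH2:9][CH2:6]2`. Which groups sit on the reacting atoms? C3 carries a cyanomethyl group and one end of a three-methylene tether, and a double bond joins it to the end methylene C6. C2 carries the other end of that tether and a hydrogen, and a double bond joins it to C7. A single bond links C7 to C4, and a double bond links C4 to the end methylene C9. The step drawn here, read from left to right, is an intramolecular Diels-Alder reaction. Two bonds form, C2-C3 and C9-C6. The product holds a five-membered ring fused to a six-membered ring.

What would you expect from these structures alone? The forecaster reasoned that a saturated carbon would keep the cyano group from activating the alkene. It reasoned that the pair should behave like an unactivated diene meeting an unactivated alkene. The forecaster expected the approach of C2 to C3 to be hard on a carbon that becomes fully substituted. It expected the short tether to force a distorted geometry, and it thought the trans arrangement would cost somewhat extra. The forecaster reasoned that trading two pi bonds for two sigma bonds should release a lot of energy. It expected the new bicyclic framework and the quaternary centre to take some of that back.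

Now to the calculation, whose saddle point has a trans ring fusion. The level is ωB97M-V/def2-TZVP//B3LYP-D3(BJ)/def2-SVP in the gas phase, the energies are given in electronic energy and a barrier is counted from the reactant at its lowest located minimum, unless something else is named. How high is the pass? The calculation places it at a barrier of 27.7 kcal/mol in electronic energy above the reactant at its lowest located minimum at ωB97M-V/def2-TZVP//B3LYP-D3(BJ)/def2-SVP in the gas phase. The blind forecast of 28.0 kcal/mol for the barrier in electronic energy above the reactant at its lowest located minimum at ωB97M-V/def2-TZVP//B3LYP-D3(BJ)/def2-SVP in the gas phase came out 0.3 kcal/mol too high, which counts as a hit.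

Is that the only number you could quote? Zero-point energy is the vibrational energy that a molecule keeps even at absolute zero. With it included, you get a barrier of 28.7 kcal/mol in electronic energy with zero-point energy above the reactant at its lowest located minimum at ωB97M-V/def2-TZVP//B3LYP-D3(BJ)/def2-SVP in the gas phase. Enthalpy brings a barrier of 27.3 kcal/mol in enthalpy above the reactant at its lowest located minimum at ωB97M-V/def2-TZVP//B3LYP-D3(BJ)/def2-SVP in the gas phase. Free energy brings a barrier of 32.0 kcal/mol in free energy (harmonic, 1 atm) above the reactant at its lowest located minimum at ωB97M-V/def2-TZVP//B3LYP-D3(BJ)/def2-SVP in the gas phase. Treat the low modes differently and you have a barrier of 30.8 kcal/mol in free energy (low modes after Grimme, 1 atm) above the reactant at its lowest located minimum at ωB97M-V/def2-TZVP//B3LYP-D3(BJ)/def2-SVP in the gas phase.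

What about the method? Level after level on the same structures (the saddle point and the minima on both sides, from B3LYP-D3(BJ)/def2-SVP), the barrier in electronic energy above the reactant at its lowest located minimum in the gas phase reads 23.2 kcal/mol at B3LYP-D3(BJ)/def2-SVP, 22.7 kcal/mol at PBE0-D3(BJ)/def2-TZVP, 28.1 kcal/mol at ωB97X-D/6-311+G(d,p), 26.5 kcal/mol at ωB97X-D/def2-SVP and 27.7 kcal/mol at ωB97M-V/def2-TZVP.

And a solvent? Going from the gas phase to the SMD (solvation model based on density) continuum model of acetonitrile at B3LYP-D3(BJ)/def2-SVP, in electronic energy, moves the barrier, counted from the reactant at its lowest located minimum, by 0.0 kcal/mol: the two values count as about the same.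

Where does the step lead? The path ends with a -37.7 kcal/mol reaction energy in electronic energy between the minima at the two ends of the path at ωB97M-V/def2-TZVP//B3LYP-D3(BJ)/def2-SVP in the gas phase. The calculation also finds a -35.0 kcal/mol reaction energy in electronic energy between the reactant and the product, each at its lowest located minimum at ωB97M-V/def2-TZVP//B3LYP-D3(BJ)/def2-SVP in the gas phase. The blind forecast of -36.0 kcal/mol for the reaction energy in electronic energy between the reactant and the product, each at its lowest located minimum at ωB97M-V/def2-TZVP//B3LYP-D3(BJ)/def2-SVP in the gas phase came out 1.0 kcal/mol too low, which counts as a hit.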